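`COC(=O)[C@:5]12C(C)(C)C[C@H:7]([CH:8]=[CH:3]1)[O:6][C:2]2=O`

C5 in the reactant `COC(=O)[C@:5]12C(C)(C)C[C@H:7]([CH:8]=[CH:3]1)[O:6][C:2]2=O` is a quaternary carbon: it bears the methyl ester group, the carbon with two methyl groups, the alkene carbon C3 and the lactone carbonyl carbon C2. C7 bears one hydrogen, a methylene group, the alkene carbon C8 and the lactone oxygen O6. C5 and C7 are the bridgeheads: C2 and O6 span them, C3 and C8 span them, and the methylene carbon and the dimethyl carbon span them.

The step as drawn is `COC(=O)[C@:5]12C(C)(C)C[C@H:7]([CH:8]=[CH:3]1)[O:6][C:2]2=O>>COC(=O)[C:5]1=[CH:3][CH:8]=[CH:7]CC1(C)C.O=[C:2]=[O:6]`. As drawn, from left to right, this step is a retro-Diels-Alder loss of carbon dioxide from the bicyclic adduct of a 2-pyrone and an alkene. C5-C2 and C7-O6 break. C2 and O6 leave with the carbonyl oxygen as carbon dioxide, `O=[C:2]=[O:6]`, and O6-C2 rises to a double bond. The remaining ring is the diene `COC(=O)[C:5]1=[CH:3][CH:8]=[CH:7]CC1(C)C`, in which C3-C8 drops to a single bond, C5-C3 rises to a double bond and C8-C7 rises to a double bond.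

From these structures the forecaster reasoned that a pericyclic fragmentation would pass through a single transition state and no intermediate. It expected C7-O6 to stretch ahead of C5-C2 because a polar carbon-oxygen bond should lengthen readily. The forecaster thought C5-C2 a stronger and less polarized bond, and it reasoned that the ester group would help only once that bond was breaking. The forecaster reasoned that the carbon with two methyl groups would leave only a mild driving force, so it expected the transition state near the middle of the path. The forecaster reasoned that the cost of breaking two bonds in one step would set the barrier, and it judged that only the ester group and the forming conjugation would help.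

For the calculation, the level is B3LYP-D3(BJ)/def2-SVP in the gas phase and the energies are given in electronic energy, unless something else is named; a barrier is counted from the minimum at the reactant end of the path. In addition, bond orders are Wiberg bond orders in the IAO basis. Take C5-C2 and C7-O6 on the climb, where 25% into the stretch of the path in which the bonds change, the electronic energy at B3LYP-D3(BJ)/def2-SVP in the gas phase stands at 20.4 kcal/mol above the minimum at the reactant end of the path; C5-C2 is 1.62 Å long (bond order 0.82), C7-O6 is 1.89 Å long (0.61).

Where does the transition state lie? The transition state lies at 50% of the stretch of the path in which the bonds change. The blind forecast that the transition state would be central holds: the two breaking bonds have made 54% of their change in bond order at the transition state, on average: by that measure (under 40% early, over 60% late) it is central; where it lies on the way, in per cent of the stretch, is another measure.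

The calculation puts the climb at a barrier in electronic energy above the minimum at the reactant end of the path at ωB97M-V/def2-TZVP//B3LYP-D3(BJ)/def2-SVP in the gas phase that comes to 35.6 kcal/mol. Beside it stands a barrier in electronic energy above the minimum at the reactant end of the path at B3LYP-D3(BJ)/def2-SVP in the gas phase that comes to 28.7 kcal/mol. The blind forecast of 32.0 kcal/mol for the barrier in electronic energy above the minimum at the reactant end of the path at B3LYP-D3(BJ)/def2-SVP in the gas phase lies 3.3 kcal/mol over the calculated value.

Do C5-C2 and C7-O6 change in step, or one behind the other? The blind forecast that C7-O6 would change before C5-C2 along the path holds: along the path C5-C2 lags behind C7-O6. C7-O6 is half changed at 38% of the stretch of the path in which the bonds change, and C5-C2 is half changed at 57% of that stretch. The blind forecast that the path would run in one stage holds: the path runs in one stage.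

Take C5-C2 and C7-O6 once more, where 96% into the stretch of the path in which the bonds change, the electronic energy at B3LYP-D3(BJ)/def2-SVP in the gas phase stands at 8.6 kcal/mol above the minimum at the reactant end of the path; C5-C2 is 2.35 Å long (bond order 0.09), C7-O6 is 2.45 Å long (0.02).

The point at 96% of that stretch is not the path's end: its energy stands 23.4 kcal/mol above the minimum at the product end of the path. The step has a -14.8 kcal/mol reaction energy in electronic energy between the minima at the two ends of the path at B3LYP-D3(BJ)/def2-SVP in the gas phase.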